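Notes to self on one hydrogen shift, run with two different groups. Phenoxy member as drawn: `C/[N:5]=[CH:2]/[C:9](Oc1ccccc1)=[C:3](/C)[CH3:1]>>C[NH:5]/[CH:2]=[C:9](/Oc1ccccc1)[C:3](C)=[CH2:1]`. Cyclobutyl member as drawn: `C/[N:5]=[CH:2]/[C:9](C1CCC1)=[C:3](/C)[CH3:1]>>C[NH:5]/[CH:2]=[C:9](/C1CCC1)[C:3](C)=[CH2:1]`.

Same chain in both. H1 sits on the methyl carbon C1, and C1 hangs on C3, which carries a second methyl group. C3 is double-bonded to C9, C9 is joined to C2, and C2 is double-bonded to N5, which has a methyl group of its own. H1-C1 breaks and H1-N5 forms. Along the chain, C1-C3 rises to a double bond, C3-C9 drops to a single bond, C9-C2 rises to a double bond and C2-N5 drops to a single bond.

The one change is the group on C9. The phenoxy group joins C9 through its oxygen, and the cyclobutyl group joins it through a ring carbon. The phenyl ring has six carbons and the cyclobutyl ring has four. C9 stands mid-chain, between C3 and C2, and it is in neither H1-C1 nor H1-N5.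

From the structures one would expect neither group to act directly on the moving hydrogen. The forecaster reasoned that C9 would be the position least involved in making and breaking bonds. It expected any difference to come from how each group treats the reactant and the transition state. The forecaster pictured the cyclobutyl group as a plain saturated substituent that would neither hinder nor help much. An oxygen lone pair on C9 should conjugate in the reactant with the C3-C9 double bond and, the forecaster mistakenly supposed, through it with the imine, which is in fact only cross-conjugated with the oxygen, as both sit on C9. The forecaster thought that this donation would be diluted at the transition state. It concluded that the phenoxy member would start from a more stabilized minimum and gain little at the transition state. It expected the cyclobutyl member to have the lower barrier, and the forecaster guessed a size for the gap.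

Energies are given in electronic energy at ωB97M-V/def2-TZVP//B3LYP-D3(BJ)/def2-SVP in the gas phase, unless something else is named, and a barrier is counted from the reactant at its lowest located minimum. On the two barriers, the blind forecast that the cyclobutyl member would have the lower barrier holds: the barrier in electronic energy above the reactant at its lowest located minimum at ωB97M-V/def2-TZVP//B3LYP-D3(BJ)/def2-SVP in the gas phase for the cyclobutyl member, 27.7 kcal/mol, is lower than that for the phenoxy member, 31.2 kcal/mol. The blind forecast of 2.0 kcal/mol for the gap by which the cyclobutyl member would lie below the other, both barriers taken in electronic energy above the reactant at its lowest located minimum at ωB97M-V/def2-TZVP//B3LYP-D3(BJ)/def2-SVP in the gas phase, came out 1.5 kcal/mol too small, which counts as a hit. Read from the cyclobutyl member across to the phenoxy member, the barrier in electronic energy above the reactant at its lowest located minimum at ωB97M-V/def2-TZVP//B3LYP-D3(BJ)/def2-SVP in the gas phase of the phenoxy member lies 3.5 kcal/mol above that of the cyclobutyl member.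

Now the transition state of each member. Bond orders are Wiberg bond orders in the IAO basis and charges are IAO charges, at B3LYP-D3(BJ)/def2-SVP. Phenoxy comes first, with the two bonds to H1: H1-C1 and H1-N5 are about equally far along at the transition state of the phenoxy member. On the cyclobutyl side, H1-C1 and H1-N5 are about equally far along at the transition state of the cyclobutyl member. For the position along the path, the transition state is central in both members. Setting the two saddle points next to each other, the two members are about the same in the share of its change in bond order that H1-N5 has made, the share of its change in bond order that H1-C1 has made, the charge on H1, the charge on C1 and the charge on N5, all at the transition state.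

At the far end of the step, with the former H1 now on N5, the reaction energy in electronic energy between the reactant and the product, each at its lowest located minimum at ωB97M-V/def2-TZVP//B3LYP-D3(BJ)/def2-SVP in the gas phase for the cyclobutyl member, 1.4 kcal/mol, is lower than that for the phenoxy member, 4.9 kcal/mol.

And the barriers once more, now on the method that gave the geometries: the barrier in electronic energy above the reactant at its lowest located minimum at B3LYP-D3(BJ)/def2-SVP in the gas phase for the cyclobutyl member, 23.8 kcal/mol, is lower than that for the phenoxy member, 27.2 kcal/mol.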